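What happens to the barrier of this ring closure when a 3,5-difluorophenyl ring takes the place of the dimethylcarbamoyl group on the aldehyde?

Let us begin with the drawing. The dimethylcarbamoyl member is `FC(F)(F)[C:1]([CH:5]=[CH2:2])=[CH2:9].CN(C)C(=O)C[CH:4]=[O:8]>>CN(C)C(=O)C[C@H:4]1[CH2:2][CH:5]=[C:1](C(F)(F)F)[CH2:9][O:8]1`. The diene `[CH2:2]=[CH:5][C:1](=[CH2:9])C(F)(F)F` carries its trifluoromethyl group on C1, and C1 is bonded to the methylene end C9. The other methylene end is C2. The aldehyde `CN(C)C(=O)C[CH:4]=[O:8]` reacts through C4 and O8. C2-C4 forms and C9-O8 forms, giving a six-membered ring. C2-C5, C1-C9 and C4-O8 drop to single bonds, and C5-C1 rises to a double bond. The other member uses the aldehyde `[O:8]=[CH:4]Cc1cc(F)cc(F)c1`. The group that varies stands on neither reacting atom of the aldehyde: it is attached to the methylene carbon next to C4.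

What might one think before any calculation? The forecaster reasoned that neither group would be conjugated with the carbonyl. It expected a flat aryl ring to lie against the diene and to gain weak contacts there. The forecaster thought the dimethylcarbamoyl group would drain electron density from C4 and O8. The forecaster concluded that the 3,5-difluorophenyl member would have the lower barrier and would lie below the other by a definite gap.

Unless something else is named, barriers are counted from the separated molecules and given in electronic energy, in the gas phase, at ωB97M-V/def2-TZVP//B3LYP-D3(BJ)/def2-SVP. On the order of the two members, the blind forecast that the 3,5-difluorophenyl member would have the lower barrier holds: the barrier in electronic energy above the separated molecules at ωB97M-V/def2-TZVP//B3LYP-D3(BJ)/def2-SVP in the gas phase for the dimethylcarbamoyl member, 22.5 kcal/mol, is higher than that for the 3,5-difluorophenyl member, 21.2 kcal/mol. The blind forecast of 1.5 kcal/mol for the gap by which the 3,5-difluorophenyl member would lie below the other, both barriers taken in electronic energy above the separated molecules at ωB97M-V/def2-TZVP//B3LYP-D3(BJ)/def2-SVP in the gas phase, came out 0.2 kcal/mol too large, which counts as a hit. Stated plainly for the pair, the barrier in electronic energy above the separated molecules at ωB97M-V/def2-TZVP//B3LYP-D3(BJ)/def2-SVP in the gas phase of the 3,5-difluorophenyl member lies 1.3 kcal/mol below that of the dimethylcarbamoyl member.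

Now look at the transition states, each with a ring of six reacting atoms in the endo arrangement. The varied group stands next to C4, the carbon of the new bond C2-C4, and the second new bond, C9-O8, closes at the oxygen of the same carbonyl. By bond order is meant the Wiberg bond order in the IAO basis, at B3LYP-D3(BJ)/def2-SVP. The two members are about the same in the C2-C4 distance, the C9-O8 distance, the share of its change in bond order that C2-C4 has made and the share of its change in bond order that C9-O8 has made, all at the transition state. As for the position along the path, the transition state is central in both members.

Where the step ends, the reaction energy in electronic energy between the separate, relaxed molecules of the two sides at ωB97M-V/def2-TZVP//B3LYP-D3(BJ)/def2-SVP in the gas phase for the 3,5-difluorophenyl member, -30.1 kcal/mol, is higher than that for the dimethylcarbamoyl member, -31.7 kcal/mol. One last look goes to the barriers on the level of the geometry optimisation, where the barrier in electronic energy above the separated molecules at B3LYP-D3(BJ)/def2-SVP in the gas phase for the dimethylcarbamoyl member, 16.1 kcal/mol, is higher than that for the 3,5-difluorophenyl member, 14.8 kcal/mol.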